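`[H]/N=[C:3]1/C[C:8]1(C)[CH3:5].N[CH:7]=[O:6]`

To make C3-C7 and H5-O6 and to break C8-C3 and C5-H5 in `[H]/N=[C:3]1/C[C:8]1(C)[CH3:5].N[CH:7]=[O:6]>>[H]/N=[C:3](/C[C:8](C)=[CH2:5])[CH:7](N)[OH:6]`, what barrier has to be crossed, and where does it stand among steps of its kind? A carbon-carbon bond forms, a hydrogen-oxygen bond forms, a carbon-carbon bond breaks, a carbon-hydrogen bond breaks, a carbon-carbon single bond becomes a double bond and a carbon-oxygen double bond becomes a single bond: this step and the other members of its class, steps that start from two molecules, taken from a public data set and computed anew, share this pattern of bonds. Of a structure only the changing bonds, and which of them have an atom in common, decide on membership; 10 non-hydrogen atoms is the largest member's size.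

The molecule `[H]/N=[C:3]1/C[C:8]1(C)[CH3:5]` is a three-membered carbocycle made of C3, C8 and a methylene carbon. C3 carries a doubly bonded imine nitrogen, and that nitrogen bears a hydrogen. C8 carries two methyl groups; C5 is the carbon of one of them, and H5 is one of its hydrogens. The partner is formamide, `N[CH:7]=[O:6]`, in which C7 bears an amino group and a hydrogen and is doubly bonded to O6. At the saddle point the reacting atoms C3, C7, O6, H5, C5 and C8 form a ring of six atoms. C8-C3 breaks and the three-membered ring opens. C8-C5 rises to a double bond, and C7-O6 drops to a single bond. The product `[H]/N=[C:3](/C[C:8](C)=[CH2:5])[CH:7](N)[OH:6]` is an open chain with a new carbon-carbon bond between C3 and C7. C3 now bears C7 as its new neighbour, C7 bears a hydroxyl group made of O6 and the former H5 beside its amino group, and C5 is a methylene end.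

Geometries from B3LYP-D3(BJ)/def2-SVP; on them electronic energies in the gas phase, barriers from the separated molecules. Between B3LYP/def2-SVP and B3LYP-D3(BJ)/def2-SVP this step's barrier moves by -6.5 kcal/mol: from 62.3 kcal/mol to 55.8 kcal/mol. Over 48 steps of the class, computed alike, that change has a median of -7.3 kcal/mol; its middle eight tenths run from -8.4 kcal/mol to -6.2 kcal/mol: this step lies inside that span. The barrier at B3LYP-D3(BJ)/def2-SVP of a next step computed alike is estimated by its barrier at B3LYP/def2-SVP with the class's median added, give or take 1.1 kcal/mol: the sum lay that near in eight of ten or more of the steps counted. If nothing is added, this step's barrier at B3LYP/def2-SVP is 6.5 kcal/mol off the one at B3LYP-D3(BJ)/def2-SVP; the sum with the median, 55.0 kcal/mol, is 0.8 kcal/mol off, within the allowance. The 48 steps counted include this step.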